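`C[N+:7]([C-:4](c1cc(F)cc(F)c1)[CH:9]=[CH2:6])=[CH2:2]`

Student: When the 2-fluorophenyl group on C4 of this ring closure is replaced by a 3,5-difluorophenyl group, what changes in the step?

Tutor: Let us begin with the drawing, and take the 3,5-difluorophenyl member: `C[N+:7]([C-:4](c1cc(F)cc(F)c1)[CH:9]=[CH2:6])=[CH2:2]>>C[N:7]1[C:4](c2cc(F)cc(F)c2)=[CH:9][CH2:6][CH2:2]1`. The 2-fluorophenyl member starts from `[CH2:6]=[CH:9][C-:4](c1ccccc1F)[N+:7](=[CH2:2])C` and differs in that aryl group and in nothing else. Read the chain of the reactant from one end to the other. C2 is doubly bonded to N7; N7 also carries a methyl group and is bonded to C4; C4 carries the aryl group and is bonded to C9; and C9 is doubly bonded to C6. Across the drawn reaction, one new bond forms, C2-C6. N7-C2 drops to a single bond, C9-C6 drops to a single bond, and C4-C9 rises to a double bond.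

Where does the change sit? The aryl group hangs on C4, an atom that gains no new neighbour, although its bond C4-C9 changes order. C4 lies two bonds from C2 through N7, and two bonds from C6 through C9. The fluorines themselves stand on the aryl ring, beyond C4.

That leaves three things to ask. Does the swap move the barrier of the closure, and in which direction? What are the charges on C2 and C6, the two ends of the new bond, at the transition state? Where does each reaction end?

To talk about energies we need a convention: barriers are counted from the reactant at its lowest located minimum; unless something else is named they are given in electronic energy, in the gas phase, at ωB97M-V/def2-TZVP//B3LYP-D3(BJ)/def2-SVP. For this closure, going from the 2-fluorophenyl member to the 3,5-difluorophenyl member lowers the barrier in electronic energy above the reactant at its lowest located minimum at ωB97M-V/def2-TZVP//B3LYP-D3(BJ)/def2-SVP in the gas phase by 1.5 kcal/mol, from 10.6 kcal/mol to 9.1 kcal/mol.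

Look now at the transition state of each member, and judge for yourself what you make of the two. Bonds and charges need a convention as well: by bond order is meant the Wiberg bond order in the IAO basis, by charge the IAO charge, at B3LYP-D3(BJ)/def2-SVP. In the calculation, the transition state is early in both members.

The bond to ask about next is C2-C6, the one that forms. C2 starts out doubly bonded to nitrogen, and C6 is the methylene end of the vinyl arm. At these two atoms, the two members are about the same in the charge on C2 and the charge on C6, all at the transition state.

Now the end of the step. Each product, `CN1CCC=C1c1cc(F)cc(F)c1` and `CN1CCC=C1c1ccccc1F`, is a five-membered ring with one nitrogen in it, and the aryl group stays on a carbon of the ring double bond. From reactant to product, the calculation has it that the reaction energy in electronic energy between the separate, relaxed molecules of the two sides at ωB97M-V/def2-TZVP//B3LYP-D3(BJ)/def2-SVP in the gas phase for the 2-fluorophenyl member, -44.7 kcal/mol, is higher than that for the 3,5-difluorophenyl member, -46.2 kcal/mol.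

One comparison remains for you to set beside the barrier change we began with: the barrier in electronic energy above the reactant at its lowest located minimum at B3LYP-D3(BJ)/def2-SVP in the gas phase for the 2-fluorophenyl member, 12.0 kcal/mol, is higher than that for the 3,5-difluorophenyl member, 10.7 kcal/mol.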